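`[CH:1]#[N+:2][CH2-:3].CCC[C:5]#[C:8]C`

Bonds to make: C1-C8 and C3-C5, in `[CH:1]#[N+:2][CH2-:3].CCC[C:5]#[C:8]C>>CCC[C:5]1=[C:8](C)[CH:1]=[N:2][CH2:3]1`. Nothing breaks outright in the drawing. As drawn, from left to right, this step is a 1,3-dipolar cycloaddition of a nitrile ylide to an alkyne.

C1 carries one hydrogen, C3 is the methylene end, and N2 links the two. On the alkyne, C5 bears the propyl chain and C8 the methyl group. C8-C5 and C1-N2 are each drawn triple on the left and double on the right. The product `CCCC1=C(C)C=NC1` holds a five-membered ring.

Questions for this one: how high is the saddle point above the separated molecules? How far does that number move when the kind of energy changes, and how far when the level changes?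

Convention for these notes: what follows is electronic energy at ωB97M-V/def2-TZVP on geometries from B3LYP-D3(BJ)/def2-SVP in the gas phase wherever nothing else is named, with each barrier counted from the separated molecules. The climb comes out as a 12.2 kcal/mol barrier in electronic energy above the separated molecules at ωB97M-V/def2-TZVP//B3LYP-D3(BJ)/def2-SVP in the gas phase.

Now the kinds of energy, one rung at a time, all for that same saddle point. The next rung holds a 13.5 kcal/mol barrier in electronic energy with zero-point energy above the separated molecules at ωB97M-V/def2-TZVP//B3LYP-D3(BJ)/def2-SVP in the gas phase. Then enthalpy, with a 12.8 kcal/mol barrier in enthalpy above the separated molecules at ωB97M-V/def2-TZVP//B3LYP-D3(BJ)/def2-SVP in the gas phase. Read on the geometry's own level, going from electronic energy to enthalpy at B3LYP-D3(BJ)/def2-SVP in the gas phase moves the barrier, counted from the separated molecules, by 0.6 kcal/mol, which counts as about the same. Free energy comes next, and the calculation has a 26.5 kcal/mol barrier in free energy (harmonic, 1 atm) above the separated molecules at ωB97M-V/def2-TZVP//B3LYP-D3(BJ)/def2-SVP in the gas phase. On the geometry's own level again, going from electronic energy to free energy (harmonic, 1 atm) at B3LYP-D3(BJ)/def2-SVP in the gas phase raises the barrier, counted from the separated molecules, by 14.3 kcal/mol.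

Worth writing down for later: the treatment of low modes after Grimme places each vibration's entropy between that of a harmonic oscillator and that of a free rotor, closer to the rotor the softer the vibration, while zero-point energy and enthalpy stay harmonic. With that treatment the saddle point stands at a 26.1 kcal/mol barrier in free energy (low modes after Grimme, 1 atm) above the separated molecules at ωB97M-V/def2-TZVP//B3LYP-D3(BJ)/def2-SVP in the gas phase.

Last rung: the other standard state. The harmonic version has a 24.6 kcal/mol barrier in free energy (harmonic, 1 M) above the separated molecules at ωB97M-V/def2-TZVP//B3LYP-D3(BJ)/def2-SVP in the gas phase. The version with low modes after Grimme has a 24.2 kcal/mol barrier in free energy (low modes after Grimme, 1 M) above the separated molecules at ωB97M-V/def2-TZVP//B3LYP-D3(BJ)/def2-SVP in the gas phase.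

Now the level, with the geometries left alone. Keeping the structures of the saddle point and of the minima on both sides as B3LYP-D3(BJ)/def2-SVP gave them, the barrier in electronic energy above the separated molecules in the gas phase is 10.0 kcal/mol at B3LYP-D3(BJ)/def2-SVP, 10.2 kcal/mol at PBE0-D3(BJ)/def2-TZVP, 13.9 kcal/mol at ωB97X-D/def2-TZVP and 12.2 kcal/mol at ωB97M-V/def2-TZVP. Taking the hybrid functionals one at a time, going from B3LYP-D3(BJ)/def2-SVP to PBE0-D3(BJ)/def2-TZVP//B3LYP-D3(BJ)/def2-SVP, in electronic energy in the gas phase, moves the barrier, counted from the separated molecules, by 0.2 kcal/mol, which counts as about the same. For the other one, going from B3LYP-D3(BJ)/def2-SVP to ωB97X-D/def2-TZVP//B3LYP-D3(BJ)/def2-SVP, in electronic energy in the gas phase, raises the barrier, counted from the separated molecules, by 3.9 kcal/mol.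

Where does the step lead? The path has a reaction energy in electronic energy between the minima at the two ends of the path at B3LYP-D3(BJ)/def2-SVP in the gas phase that comes to -84.2 kcal/mol. It also has a reaction energy in electronic energy between the minima at the two ends of the path at ωB97M-V/def2-TZVP//B3LYP-D3(BJ)/def2-SVP in the gas phase that comes to -88.6 kcal/mol.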